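`C[C:6](C)=[N+:9]=[N-:4].FC(F)(F)[C:1]#[N:8]`

Start with the ring of five reacting atoms, C6, N9, N4, N8 and C1, and find them in the reaction as drawn: `C[C:6](C)=[N+:9]=[N-:4].FC(F)(F)[C:1]#[N:8]>>C[C:6]1(C)[N:9]=[N:4][N:8]=[C:1]1C(F)(F)F`. What do you see on the left? In one molecule, C6 carries two methyl groups and is double-bonded to N9, which is double-bonded in turn to the terminal N4. N9 bears the formal positive charge and N4 the formal negative one. In the other molecule, C1 carries the trifluoromethyl group and is triple-bonded to N8.

Now look to the right. Two bonds form, C6-C1 and N4-N8, and these close the ring. C6-N9 drops to a single bond. C1-N8 is drawn triple on the left and double on the right. The formal charges are gone from the drawn product. The step drawn here, read from left to right, is a 1,3-dipolar cycloaddition of a diazo compound to a nitrile.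

Here are your questions. How high is the barrier of this step? From where do you count it? What becomes of the number when you keep the geometries and change the level?

You need a convention before any energy. Here it is: energies are given in electronic energy at ωB97M-V/def2-TZVP//B3LYP-D3(BJ)/def2-SVP in the gas phase, unless something else is named, and a barrier is counted from the separated molecules. How high, then? The calculation finds a 7.5 kcal/mol barrier in electronic energy above the separated molecules at ωB97M-V/def2-TZVP//B3LYP-D3(BJ)/def2-SVP in the gas phase.

Now move the starting point. The two partners can also sit together as a complex, and that minimum is a starting point of its own. Take it as your zero and the same saddle point stands at an 11.4 kcal/mol barrier in electronic energy above the complex of the two partners at ωB97M-V/def2-TZVP//B3LYP-D3(BJ)/def2-SVP in the gas phase. How far apart do the two zeros lie at the level of the geometry? Counted from the complex of the two partners the barrier in electronic energy at B3LYP-D3(BJ)/def2-SVP in the gas phase is 5.7 kcal/mol higher than counted from the separated molecules. Keep basis-set superposition in mind: with a double-zeta basis, partners that sit close use each other's basis functions, so the complex and the saddle point both come out a few kcal/mol too low relative to the separated molecules.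

Next, hold the structures still and turn to the level of theory. Look at the whole row of values. Side by side, the barrier in electronic energy above the separated molecules in the gas phase, always with the saddle point and the minima on both sides as optimised at B3LYP-D3(BJ)/def2-SVP, comes to 3.9 kcal/mol at B3LYP-D3(BJ)/def2-SVP, 5.6 kcal/mol at M06-2X/6-311+G(d,p), 5.4 kcal/mol at M06-2X/6-31G(d), 8.9 kcal/mol at M06-2X/def2-TZVP and 7.5 kcal/mol at ωB97M-V/def2-TZVP.

What does each switch do to the value you began with? Take the shifts one at a time. Going from B3LYP-D3(BJ)/def2-SVP to M06-2X/6-31G(d)//B3LYP-D3(BJ)/def2-SVP, in electronic energy in the gas phase, raises the barrier, counted from the separated molecules, by 1.5 kcal/mol. Then, going from B3LYP-D3(BJ)/def2-SVP to M06-2X/6-311+G(d,p)//B3LYP-D3(BJ)/def2-SVP, in electronic energy in the gas phase, raises the barrier, counted from the separated molecules, by 1.7 kcal/mol. Finally, going from B3LYP-D3(BJ)/def2-SVP to M06-2X/def2-TZVP//B3LYP-D3(BJ)/def2-SVP, in electronic energy in the gas phase, raises the barrier, counted from the separated molecules, by 5.0 kcal/mol.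

Where does the step lead? The calculation gives a reaction energy in electronic energy between the minima at the two ends of the path at B3LYP-D3(BJ)/def2-SVP in the gas phase that comes to -17.0 kcal/mol. The path shows a reaction energy in electronic energy between the minima at the two ends of the path at ωB97M-V/def2-TZVP//B3LYP-D3(BJ)/def2-SVP in the gas phase that comes to -23.3 kcal/mol.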